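Two bonds have to be made, and the reaction as drawn shows where: `CCC[C:4]#[N+:9][S-:6].CO[C:1](C)=[CH2:2]>>CCC[C:4]1=[N:9][S:6][C@@:1](C)(OC)[CH2:2]1`. C4-C2 forms and S6-C1 forms. No bond breaks outright. Two bonds change order: C4-N9 drops to a double bond, and C2-C1 drops to a single bond.

What does the molecule with the sulfur bring? In `CCC[C:4]#[N+:9][S-:6]` the atoms C4, N9 and S6 form an open chain. C4 carries a propyl group and is triple-bonded to N9. N9 bears a formal positive charge, and S6, at the end of the chain, bears a formal negative charge.

What does the other molecule bring? In `[CH2:2]=[C:1](C)OC` the double bond joins C1 and C2. C2 is a methylene end with two hydrogens. C1 carries a methyl group and a methoxy group.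

Which end meets which? The ends of the chain are C4 and S6, and the atoms of the double bond are C2 and C1. C4 takes the methylene end C2, and S6 takes C1, the carbon with the methyl and methoxy groups. C4 and S6 are joined through N9, and C1 and C2 are joined to each other, so a ring closes.

What stands at the end of the step? The product `CCC[C:4]1=[N:9][S:6][C@@:1](C)(OC)[CH2:2]1` is a five-membered ring of C4, N9, S6, C1 and C2. N9 keeps its bond to S6, and C4 keeps its propyl group and has a double bond to N9. C1 is now a stereocentre bonded to S6, C2, the methyl carbon and the methoxy oxygen. C2 is a methylene between C1 and C4. As drawn, the product has no formal charges.

How high is the saddle point between the reactants and this product?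

Energies are electronic, at B3LYP-D3(BJ)/def2-SVP; the barrier is counted from the complex of the two partners; each number in a solvent rests on single points at the gas-phase geometries and is set against the gas phase; 0.5 kcal/mol or less counts as about the same. The calculation finds a barrier of 12.3 kcal/mol in the gas phase. With the conductor-like model, acetonitrile raises the barrier by 0.6 kcal/mol; toluene raises it by 0.4 kcal/mol: the second counts as about the same as in the gas phase. With SMD, acetonitrile raises the barrier by 1.0 kcal/mol; toluene raises it by 0.8 kcal/mol. Which of the two continuum models is used, the conductor-like one or SMD, moves the barrier by no more than 0.5 kcal/mol for either solvent.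

What do the reacting atoms carry at the saddle point? The charges are IAO charges. The labelled atoms as drawn are C4, N9 and S6 of the open chain and C1 and C2 of the double bond; at them C4-C2 forms, S6-C1 forms, C4-N9 drops to a double bond and C2-C1 drops to a single bond. At the transition state the labelled atoms bear about as much charge, signs aside, as at the reactant end of the path. Of every 100 steps computed alike whose labelled atoms bear about as much charge, signs aside, at the transition state, acetonitrile in the conductor-like model lowers the barrier in 47, leaves it about the same in 35 and raises it in 18: this step is one of the 18 with the higher barrier; in SMD acetonitrile raises this step's barrier.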